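The bonds to be made and broken are read from the labelled reaction `C[C:7](C)=[S+:4][O-:8].COC[C:6](C(=O)OC)=[CH2:5]>>COC[C@@:6]1(C(=O)OC)[C:7](C)(C)[S:4][O:8][CH2:5]1`. The step drawn here, read from left to right, is a 1,3-dipolar cycloaddition of a sulfine (a thiocarbonyl oxide) to an alkene. Two molecules stand on the left side. In the sulfine, the sulfur S4 has a double bond to C7 and a single bond to O8; S4 carries the formal positive charge and O8 the formal negative charge. C7, the carbon end of the dipole, bears two methyl groups. In the alkene, the double bond joins C6 and C5. C5 is a methylene end, while C6 bears a methoxymethyl group and a methoxycarbonyl group. One molecule stands on the right side: a neutral five-membered ring made up of C6, C7, S4, O8 and C5. Two bonds are new on the product side. C7-C6 joins the carbon end of the sulfine to the substituted carbon of the alkene, and O8-C5 joins the oxygen end of the sulfine to the methylene end. No bond is drawn as gone altogether. C7-S4 drops to a single bond, and C6-C5 drops to a single bond. S4 and O8 carry no formal charge in the ring. C6 is a stereocentre in the product, drawn with one definite configuration, whereas the alkene has no stereocentre. The two reaction energies told here are taken between the separate, relaxed molecules of the two sides, as the product side's energy less the reactant side's; the class is one in which two molecules become one; a single level serves throughout, B3LYP-D3(BJ)/def2-SVP in the gas phase, for geometries and harmonic frequencies too. This step's reaction energy is -35.9 kcal/mol in electronic energy and -31.1 kcal/mol with zero-point energy: a correction of +4.8 kcal/mol. The correction is a change in zero-point energy, the energy that every vibration keeps even at absolute zero: one molecule made from two has more vibrations than the two had together. Across all classes, over 22,029 computed steps in which two molecules become one (none larger than 28 non-hydrogen atoms), +4.5 kcal/mol is the median correction, and from +3.4 kcal/mol to +5.6 kcal/mol lie four in five; for a step whose class is not counted, that gives: electronic reaction energy plus 4.5 kcal/mol, margin 1.1 kcal/mol. That count is mostly of cycloadditions, though, and a whole class of any kind can lie outside its margin. The 512 steps counted for this class have their median correction at +4.7 kcal/mol, and four in five of the corrections lie between +4.3 kcal/mol and +5.1 kcal/mol; the step told here stands inside that range. On a further step of the class the estimate of the reaction energy with zero-point energy is its electronic reaction energy plus 4.7 kcal/mol, give or take 0.4 kcal/mol, that range's farthest reach from its median; both margins are on the correction between the two kinds of energy, neither on the level's own error. On this step the coarser rule gives -31.4 kcal/mol against -31.1 kcal/mol computed: 0.3 kcal/mol apart, inside the coarser rule's margin of 1.1 kcal/mol. The class's rule on this step: -35.9 kcal/mol plus 4.7 kcal/mol gives -31.2 kcal/mol, 0.1 kcal/mol from the computed -31.1 kcal/mol, inside the class's margin of 0.4 kcal/mol; the nearer estimate is the class's. The def2-SVP basis is too small for the bonds of oxidised sulfur. B3LYP-D3(BJ)/def2-SVP puts this step's electronic reaction energy too low: on the same geometries ωB97M-V/def2-TZVP gives -28.8 kcal/mol.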